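`O=[N+]([O-])c1ccc([C:4]([O:2][CH2:7][CH:6]=[CH2:1])=[S:5])cc1`

On the drawing, C4 carries a benzene ring with a nitro group para to it, and beside that aryl group it holds O2 by a single bond and S5 by a double bond: `O=[N+]([O-])c1ccc([C:4]([O:2][CH2:7][CH:6]=[CH2:1])=[S:5])cc1>>O=[N+]([O-])c1ccc([C:4](=[O:2])[S:5][CH2:1][CH:6]=[CH2:7])cc1`. The step drawn here, read from left to right, is a [3,3] rearrangement of an O-allylic thiono compound to the S-allylic thiolo compound, drawn as one step.

In the starting material, O2 carries an allyl chain through C7, a methylene carbon with two hydrogens. C7 is joined by a single bond to C6, which has one hydrogen, and C6 is joined by a double bond to C1, a methylene end with two hydrogens. The chain has no substituent other than these hydrogens. The sulfur S5 has no bond to the chain in the starting material.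

Six changes at the heavy atoms follow from the drawing. S5-C1 forms, which ties the sulfur to the alkene end of the chain. O2-C7 breaks, and the oxygen leaves the chain. C4-O2 rises to a double bond, while S5-C4 drops to a single bond. Along the chain, C6-C1 drops to a single bond and C7-C6 rises to a double bond. In the product, C4 is a carbonyl carbon bearing the aryl group and S5, C1 is the methylene carbon on sulfur, and C7 is the methylene end of the new alkene. At the saddle point the reacting atoms form a ring of six atoms, a chair.

A barrier is counted from the reactant at its lowest located minimum; the structures are the gas-phase ones throughout, and a solvent model is laid on them in single-point calculations; all barriers rest on electronic energies from B3LYP-D3(BJ)/def2-SVP. This step has a barrier of 27.6 kcal/mol in the gas phase and one of 26.3 kcal/mol in a conductor-like polarizable continuum model of toluene: a change of -1.3 kcal/mol. With 367 steps of this class counted, the same change of medium shifts the barrier by -0.9 kcal/mol in the median, and by -1.3 kcal/mol to -0.3 kcal/mol in eight of ten; this step is one of the counted; it lies at the lower edge of that span. Turning to a further step of this class, the barrier in the conductor-like model of toluene is estimated as the one in the gas phase less 0.9 kcal/mol, plus or minus 0.6 kcal/mol, the span's greatest distance from the median; the margin tells how well the one medium's barrier can stand in for the other's, nothing on the continuum model's accuracy; the margin of this class is larger than half of its median shift (0.6 kcal/mol against 0.9 kcal/mol): in eight of ten counted steps the barrier shifts the same way, by -1.3 kcal/mol at one end and -0.3 kcal/mol at the other. Worked through for this step, 27.6 kcal/mol less 0.9 kcal/mol equals 26.7 kcal/mol, while the conductor-like model of toluene gives 26.3 kcal/mol, so that 0.4 kcal/mol lies between the two, inside the margin; without the 0.9 kcal/mol of the rule the gap is 1.3 kcal/mol.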